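What changes, bond by bond, in `C[C:9](=O)[C@@:7]1(C)[CH:5]=[CH:8][C:2](c2ccc(C#N)cc2)=[CH:3]1>>C[C:9](=O)[C@@H:5]1[C:7](C)=[CH:3][C:2](c2ccc(C#N)cc2)=[CH:8]1`?

The bond to be made is C9-C5, and the bond to be broken is C9-C7. As drawn, from left to right, this step is a [1,5]-sigmatropic shift of an acyl group around a cyclopentadiene ring.

Start with the reactant and walk around its five-membered carbon ring: C7, C5, C8, C2, C3 and back to C7. C7 is the one ring atom that carries no double bond. It has four single bonds: to C5, to C3, to a methyl group and to C9. C9 is the carbonyl carbon of an acetyl group. The four groups on C7 all differ, and C7 is the stereocentre of the reactant. The ring holds two double bonds, C5-C8 and C2-C3, and C8-C2 is the single bond that links them. C5, C8 and C3 each bear one hydrogen. C2 bears none; it carries a para-cyanophenyl group, a benzene ring with a cyano group in the para position.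

Now take the changes one at a time. C9-C7 is lost, and C9-C5 is the new bond. C5 is a direct ring neighbour of C7, and the acetyl group stays intact, with its carbon-oxygen double bond and its methyl group drawn the same on both sides. The ring keeps the same five atoms in the same sequence, but four of its bonds change order. C7-C3 rises to a double bond. C8-C2 rises to a double bond. C5-C8 drops to a single bond. C2-C3 drops to a single bond. The para-cyanophenyl group stands on C2 on both sides.

The product `C[C:9](=O)[C@H:5]1[CH:8]=[C:2](c2ccc(C#N)cc2)[CH:3]=[C:7]1C` is again a cyclopentadiene, with C5 now its saturated ring atom and stereocentre, bearing the acetyl group and a hydrogen, while C7 keeps the methyl group as its one substituent.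

In this class one molecule passes through the saddle point; level, geometries and harmonic frequencies: B3LYP-D3(BJ)/def2-SVP; an ideal gas, 298.15 K, 1 atm; barriers count from the reactant at its lowest located minimum. A Gibbs free energy of activation adds to the electronic barrier the changes in zero-point energy, thermal enthalpy and, times minus the temperature, entropy. 25.7 kcal/mol in electronic energy, 24.6 kcal/mol in free energy: a correction of -1.1 kcal/mol. Four in five of 145 counted reactions of the class show a correction from -1.4 kcal/mol to +0.1 kcal/mol, median -0.6 kcal/mol; here it lies inside that range. Taking 0.6 kcal/mol off the electronic barrier of each of these reactions gave the one in free energy to within 0.8 kcal/mol in at least four cases in five: the margin to keep. Here: 25.7 kcal/mol less 0.6 kcal/mol leaves 25.1 kcal/mol, against 24.6 kcal/mol computed: 0.5 kcal/mol apart, inside the margin.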